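The bonds to be made and broken carry their atom labels in `CC(=O)[N-:4]/[N+:8](C)=[N:5]/C.CC(=O)O[CH:7]=[CH2:2]>>CC(=O)O[C@H:7]1[N:4](C(C)=O)[N:8](C)[N:5](C)[CH2:2]1`. As drawn, from left to right, this step is a 1,3-dipolar cycloaddition of an azimine to an alkene. The azimine `C/[N:5]=[N+:8](\C)[N-:4]C(C)=O` is a chain of three nitrogens: N4 carries an acetyl group and a formal negative charge, N8 in the middle carries a methyl group and a formal positive charge, and N5 carries a methyl group and is double-bonded to N8. The alkene `[CH2:2]=[CH:7]OC(C)=O` is vinyl acetate: C7 carries one hydrogen and the acetoxy oxygen, and C2 is the methylene end. Two bonds form, N5-C2 and N4-C7. N5-N8 drops to a single bond, and C2-C7 drops to a single bond. The product `CC(=O)O[C@@H:7]1[CH2:2][N:5](C)[N:8](C)[N:4]1C(C)=O` is a five-membered ring of three nitrogens and two carbons, with no formal charge on N4 or N8. C7 in this ring is a stereocentre, drawn with one configuration and bearing the acetoxy group. Every barrier here is an electronic energy at B3LYP-D3(BJ)/def2-SVP; barriers are heights above the separated molecules; every structure stays as optimised in the gas phase; a solvent model changes the energy alone. This step's numbers are for its endo transition state. The barrier of this step is 6.1 kcal/mol in the gas phase, 9.1 kcal/mol in a conductor-like polarizable continuum model of toluene; that makes a shift of +3.0 kcal/mol. Across the 203 steps counted in this class, the shifts centre on a median of +2.3 kcal/mol, with eight of ten inside +1.0 kcal/mol to +3.5 kcal/mol; this step, itself counted, lies within that span. When a further step of the class is taken up, to get the barrier in the conductor-like model of toluene, add 2.3 kcal/mol to the one in the gas phase, plus or minus 1.3 kcal/mol, the span's greatest distance from the median; the margin tells how well the one medium's barrier can stand in for the other's, nothing on the continuum model's accuracy; more than half of the median shift is margin here (1.3 kcal/mol of 2.3 kcal/mol): the direction carries to a further step, the size much less so. On the present step 6.1 kcal/mol plus 2.3 kcal/mol comes out at 8.4 kcal/mol; computed in the conductor-like model of toluene, the barrier is 9.1 kcal/mol; the gap, 0.7 kcal/mol, lies inside the margin; without the 2.3 kcal/mol of the rule the gap is 3.0 kcal/mol. B3LYP-D3(BJ)/def2-SVP puts this step's gas-phase barrier too low: on the same geometries ωB97M-V/def2-TZVP gives 15.8 kcal/mol.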